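What happens to the barrier of a ring closure when you change the group on the very carbon that gains a new bond? Take the methoxycarbonyloxy member, `c1ccc([N-:9][N+:1]#[CH:7])cc1.COC(=O)O[CH:8]=[CH2:2]>>COC(=O)O[C@@H:8]1[CH:7]=[N:1][N:9](c2ccccc2)[CH2:2]1`, and set beside it the cyclopropyl member, `c1ccc([N-:9][N+:1]#[CH:7])cc1.C1CC1[CH:8]=[CH2:2]>>c1ccc([N:9]2[N:1]=[CH:7][C@H:8](C3CC3)[CH2:2]2)cc1`. In each, the phenyl partner brings the chain C7, N1, N9, and the alkene brings C8 and C2. C7-C8 forms, N9-C2 forms, C8-C2 drops to a single bond, and a five-membered ring closes. In the product, C7 and N1 are joined by a double bond, and N9 carries the phenyl group.

What differs between the two? The group on C8, and nothing else. C8 gains a bond in this step: the change sits directly on a reacting atom. Two questions are open, then. Does the barrier respond at all? And what happens at the bonds of the transition state?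

What follows is electronic energy at ωB97M-V/def2-TZVP on geometries from B3LYP-D3(BJ)/def2-SVP in the gas phase, with each barrier counted from the separated molecules, wherever nothing else is named. With that settled, how high are the barriers? From the cyclopropyl member to the methoxycarbonyloxy member the barrier in electronic energy above the separated molecules at ωB97M-V/def2-TZVP//B3LYP-D3(BJ)/def2-SVP in the gas phase goes down by 1.2 kcal/mol, from 8.4 kcal/mol to 7.2 kcal/mol.

Now turn to the transition state of each member, where the reacting atoms form a ring of five atoms. The group stands on C8. The bond to ask about next is C7-C8. How long is it? C7-C8 at the transition state of the cyclopropyl member, 2.30 Å, is longer than that bond at the transition state of the methoxycarbonyloxy member, 2.25 Å.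

One word on terms before you go on: bond orders are Wiberg bond orders in the IAO basis, at B3LYP-D3(BJ)/def2-SVP. What about N9-C2, and how far have the two forming bonds come? The two members are about the same in the N9-C2 distance, the mean share of their change in bond order that the two forming bonds have made and the synchronicity, all at the transition state. Where on the path do the two transition states stand? The transition state is early in both members.

Where does each step end? Back at the products drawn above, with the new ring closed. The reaction energy in electronic energy between the separate, relaxed molecules of the two sides at ωB97M-V/def2-TZVP//B3LYP-D3(BJ)/def2-SVP in the gas phase for the cyclopropyl member, -67.4 kcal/mol, and that for the methoxycarbonyloxy member, -68.0 kcal/mol, are about the same.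

How far does the effect hang on the method? In the calculation, the barrier in electronic energy above the separated molecules at B3LYP-D3(BJ)/def2-SVP in the gas phase for the methoxycarbonyloxy member, 3.8 kcal/mol, is lower than that for the cyclopropyl member, 5.0 kcal/mol.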